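The question is how high the barrier of the step `O=[C:4]=[CH:6]Br.Fc1cc(F)cc([CH:9]=[O:3])c1>>O=[C:4]1[C@@H:6](Br)[C@@H:9](c2cc(F)cc(F)c2)[O:3]1` stands at each level of theory at hand, and how far those numbers differ from one another.

Two bonds have to be made, C6-C9 and C4-O3. No bond breaks: C6-C4 drops to a single bond, and C9-O3 drops to a single bond. In `O=[C:4]=[CH:6]Br`, C4 carries the terminal oxygen and is doubly bonded to C6, which bears the bromine. In `[O:3]=[CH:9]c1cc(F)cc(F)c1`, C9 carries the difluorophenyl ring and is doubly bonded to O3. Once C6 is joined to C9 and C4 to O3, a four-membered ring of C4, C6, C9 and O3 stands closed in `O=[C:4]1[O:3][C@H:9](c2cc(F)cc(F)c2)[C@@H:6]1Br`. The bromine stays on C6, the difluorophenyl ring stays on C9, and the outer oxygen stays on C4 as a carbonyl group.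

The saddle point of this step and the minima on both sides were optimised at B3LYP-D3(BJ)/def2-SVP in the gas phase. Every other level here is a single point on those geometries. How high is the barrier at the level of the optimisation? What does each of the other levels give? How far does each stand from the number of the optimisation?

Energies are given in electronic energy at B3LYP-D3(BJ)/def2-SVP in the gas phase, unless something else is named, and a barrier is counted from the separated molecules. The optimised structures lead to a 14.7 kcal/mol barrier in electronic energy above the separated molecules at B3LYP-D3(BJ)/def2-SVP in the gas phase. The first single point gives a 20.8 kcal/mol barrier in electronic energy above the separated molecules at B3LYP/def2-SVP//B3LYP-D3(BJ)/def2-SVP in the gas phase. Staying with this basis set, the second single point brings a 13.1 kcal/mol barrier in electronic energy above the separated molecules at PBE0-D3(BJ)/def2-SVP//B3LYP-D3(BJ)/def2-SVP in the gas phase. The third single point, with another functional and another basis set, yields a 20.6 kcal/mol barrier in electronic energy above the separated molecules at ωB97M-V/def2-TZVP//B3LYP-D3(BJ)/def2-SVP in the gas phase.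

Now the two ends of the step. The optimised minima lead to a reaction energy in electronic energy between the separate, relaxed molecules of the two sides at B3LYP-D3(BJ)/def2-SVP in the gas phase that comes to -31.6 kcal/mol. The first single point gives a reaction energy in electronic energy between the separate, relaxed molecules of the two sides at B3LYP/def2-SVP//B3LYP-D3(BJ)/def2-SVP in the gas phase that comes to -25.0 kcal/mol. The second brings a reaction energy in electronic energy between the separate, relaxed molecules of the two sides at PBE0-D3(BJ)/def2-SVP//B3LYP-D3(BJ)/def2-SVP in the gas phase that comes to -39.7 kcal/mol. The third yields a reaction energy in electronic energy between the separate, relaxed molecules of the two sides at ωB97M-V/def2-TZVP//B3LYP-D3(BJ)/def2-SVP in the gas phase that comes to -33.4 kcal/mol.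

Now the differences in the barrier, beginning with the dispersion term. At B3LYP-D3(BJ)/def2-SVP, in electronic energy, the D3(BJ) dispersion term lowers the barrier, counted from the separated molecules, by 6.1 kcal/mol. The two remaining single points are set against the level of the optimisation in the same order as above. In electronic energy in the gas phase, the change from B3LYP-D3(BJ)/def2-SVP to PBE0-D3(BJ)/def2-SVP//B3LYP-D3(BJ)/def2-SVP lowers the barrier, counted from the separated molecules, by 1.6 kcal/mol. For the last level of the series, in electronic energy in the gas phase, the change from B3LYP-D3(BJ)/def2-SVP to ωB97M-V/def2-TZVP//B3LYP-D3(BJ)/def2-SVP raises the barrier, counted from the separated molecules, by 5.8 kcal/mol.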